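`C[C:6](C)=[CH2:8].Clc1ccc([C:2](=[O:7])[O:1][OH:5])cc1`

Two methyl groups sit on C6 and two hydrogens on the methylene end C8 of the alkene, and a para-chlorophenyl ring sits on the carbonyl carbon C2 of the peracid: `C[C:6](C)=[CH2:8].Clc1ccc([C:2](=[O:7])[O:1][OH:5])cc1>>C[C:6]1(C)[CH2:8][O:5]1.Clc1ccc([C:2]([OH:7])=[O:1])cc1`. As drawn, from left to right, this step is an epoxidation of an alkene by a peracid (the Prilezhaev reaction). The left side is two neutral molecules. The alkene is isobutene, `[CH2:8]=[C:6](C)C`, with its one carbon-carbon double bond between C6 and C8. The peracid is para-chloroperbenzoic acid, `[O:7]=[C:2]([O:1][OH:5])c1ccc(Cl)cc1`, and its reacting end is a short chain of atoms: O7 double-bonded to C2, C2 single-bonded to O1, O1 bonded to O5, and O5 bonded to H5. The right side is again two neutral molecules. The epoxide of isobutene, `C[C:6]1(C)[CH2:8][O:5]1`, is a three-membered ring of two carbons and one oxygen. The other product is para-chlorobenzoic acid, `[O:1]=[C:2]([OH:7])c1ccc(Cl)cc1`, a plain carboxylic acid. O5 is the atom that changes partners: C8-O5 and C6-O5 are new bonds, and O5 is now the ring oxygen. On the peracid side, O5-O1 breaks and O5-H5 breaks. H5-O7 forms, which puts H5 on the oxygen that was the carbonyl oxygen on the left. C2-O7 drops to a single bond and O1-C2 rises to a double bond, so O7 is the hydroxyl oxygen of the acid and O1 its carbonyl oxygen. C8-C6 drops to a single bond.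

Each reaction energy is the difference between the separate, relaxed molecules of the two sides: what the product side has, less what the reactant side has; in this class two molecules become two others; everything here is at B3LYP-D3(BJ)/def2-SVP in the gas phase, the geometries and harmonic frequencies too; 298.15 K, every species an ideal gas at 1 atm. This step has an electronic reaction energy of -50.0 kcal/mol; in free energy it stands at -48.4 kcal/mol: a correction of +1.6 kcal/mol. By itself the entropy term is +0.6 kcal/mol: no molecule is gained or lost, so little free motion is traded for vibration or back; the rest of the correction, +1.0 kcal/mol, is zero-point energy and thermal enthalpy. Taking every class together, over 2,071 computed steps in which two molecules become two others, none larger than 23 non-hydrogen atoms, the middle one of the corrections is +1.9 kcal/mol; four in five stay between +0.1 kcal/mol and +3.7 kcal/mol; for a step whose class is not counted, that gives: electronic reaction energy plus 1.9 kcal/mol, margin 1.8 kcal/mol. A step run backwards has the opposite correction, though, so that estimate holds only for steps like those counted. Within the class, over 503 counted steps, the correction has its median at +1.9 kcal/mol; +1.4 kcal/mol to +2.4 kcal/mol holds four of five; the step told here stands inside that range. The finer rule puts the reaction energy in free energy of a further step of the class at its electronic reaction energy plus 1.9 kcal/mol, margin 0.5 kcal/mol, as far as that range reaches from the median; such a margin covers the correction alone and says nothing of how accurate either reaction energy is. Worked on this step, the rule by the count of molecules gives -48.1 kcal/mol; computed: -48.4 kcal/mol; 0.3 kcal/mol apart, inside the count's margin of 1.8 kcal/mol. By the class's rule the estimate is -50.0 kcal/mol plus 1.9 kcal/mol, or -48.1 kcal/mol: a gap of 0.3 kcal/mol to the computed -48.4 kcal/mol, inside that rule's margin of 0.5 kcal/mol; the two estimates are equally close.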